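`COC(=O)[N:5]=[N+:9]=[N-:3].CCC(=O)[C:7](C)=[CH2:8]`

Notes on this one. Five atoms make up the ring in which the bonds change: N5, N9 and N3 of the azide, C8 and C7 of the alkene. The step as drawn is `COC(=O)[N:5]=[N+:9]=[N-:3].CCC(=O)[C:7](C)=[CH2:8]>>CCC(=O)[C@@:7]1(C)[N:3]=[N:9][N:5](C(=O)OC)[CH2:8]1`. The step drawn here, read from left to right, is a 1,3-dipolar cycloaddition of an azide to an alkene.

The azide `COC(=O)[N:5]=[N+:9]=[N-:3]` is a chain of three nitrogens. N5 carries the methoxycarbonyl group, N9 in the middle has the formal plus charge, and N3 at the end has the formal minus charge. In the alkene `[CH2:8]=[C:7](C)C(=O)CC`, C8 is the methylene end of the double bond, and C7 bears a methyl group and the carbonyl carbon of a ketone with an ethyl group on its other side.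

Read the product `CCC(=O)[C@:7]1(C)[CH2:8][N:5](C(=O)OC)[N:9]=[N:3]1` against these two. N5 is joined to C8 and N3 to C7, so two bonds form, N5-C8 and N3-C7. N5-N9 drops to a single bond, and C8-C7 drops to a single bond. N9-N3 is drawn double on both sides. The drawn ring has five members, N3, N9, N5, C8 and C7, and no formal charges. N5 sits between N9, C8 and the carbonyl carbon of its group. C8 keeps its two hydrogens and stands in the ring between C7 and N5. C7 now has four neighbours that are all heavy atoms: C8, N3, the methyl carbon and the ketone carbon.

The drawing leaves the energies open. For the numbers: the level is B3LYP-D3(BJ)/def2-SVP in the gas phase, the energies are given in electronic energy and a barrier is counted from the complex of the two partners, unless something else is named. Bond orders are Wiberg bond orders in the IAO basis. Along the path the bonds change in one stage.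

Where does the transition state lie? 43% of the stretch of the path in which the bonds change lies before the transition state. How high does it stand? The calculation finds a 21.7 kcal/mol barrier above the complex of the two partners, in electronic energy at B3LYP-D3(BJ)/def2-SVP in the gas phase. Beside it stands a 26.0 kcal/mol barrier above the complex of the two partners, in electronic energy at ωB97M-V/def2-TZVP//B3LYP-D3(BJ)/def2-SVP in the gas phase. Is it early or late? Judged by how far the bond changes have come at the transition state, 33% on average (under 40% early, over 60% late), the transition state is early; the per cent of the stretch says where it lies on the way, which is another measure.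

Its shape is s-cis: the non-reacting carbonyl group on C7 has its oxygen on the same side of its bond to C7 as the double bond C8-C7. What do N5-C8 and N3-C7 look like at this transition state? 43% into the stretch of the path in which the bonds change, the electronic energy at B3LYP-D3(BJ)/def2-SVP in the gas phase stands at 21.7 kcal/mol above the complex of the two partners; N5-C8 is 2.09 Å long (bond order 0.35), N3-C7 is 2.27 Å long (0.28).

The same pair, N5-C8 and N3-C7, once more: 97% into that stretch the energy stands at -9.7 kcal/mol; N5-C8 is 1.53 Å long (bond order 0.92), N3-C7 is 1.63 Å long (0.87). In the calculation, the point at 97% of that stretch is not the path's end: its energy stands 7.7 kcal/mol above the minimum at the product end of the path. The calculation assigns the step a -17.4 kcal/mol reaction energy between the minima at the two ends of the path, in electronic energy at B3LYP-D3(BJ)/def2-SVP in the gas phase.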